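`O=[N+]([O-])/[CH:6]=[CH:8]/[CH:3]=[CH2:7].C/[CH:4]=[CH:1]/C=O`

Student: If I carry one saddle point to other levels of theory, how far does its barrier differ from level to level?

Tutor: Start with the ring of the reacting atoms at the saddle point, which has six members: C6, C8, C3 and C7 from the nitro compound, C4 and C1 from the aldehyde. Here is the step as drawn: `O=[N+]([O-])/[CH:6]=[CH:8]/[CH:3]=[CH2:7].C/[CH:4]=[CH:1]/C=O>>C[C@@H:4]1[CH2:7][CH:3]=[CH:8][C@@H:6]([N+](=O)[O-])[C@H:1]1C=O`. The step drawn here, read from left to right, is a Diels-Alder reaction. In the labelled structures, C6 bears the nitro group, C1 bears the formyl group and C4 bears the methyl group. C7-C4 forms and C6-C1 forms, and these two new bonds close the ring. Along the chain, C3-C8 rises to a double bond, while C7-C3 drops to a single bond and C8-C6 drops to a single bond. In the other partner, C4-C1 drops to a single bond. The transition state is endo, with the formyl group as reference group, and s-cis.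

The saddle point and the minima on both sides were optimised at B3LYP-D3(BJ)/def2-SVP. Each other level in this answer is a single point on those structures. Now the open questions. How high is the barrier at the level of the optimisation? What does each single point give for it, and how far does that value lie from the first one? What does each give for the reaction energy?

Unless the sentence names something else, read every energy as electronic energy at B3LYP-D3(BJ)/def2-SVP in the gas phase and every barrier as measured from the separated molecules. The starting value is an 11.1 kcal/mol barrier at B3LYP-D3(BJ)/def2-SVP in the gas phase, in electronic energy, above the separated molecules. For the whole step there is a -39.6 kcal/mol reaction energy at B3LYP-D3(BJ)/def2-SVP in the gas phase, in electronic energy, between the separate, relaxed molecules of the two sides.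

Now go through the other levels name by name, beginning with the family of the optimisation level. What does that family give on its other basis set, with the dispersion term left off? The calculation has a 22.8 kcal/mol barrier at B3LYP/6-31G(d)//B3LYP-D3(BJ)/def2-SVP in the gas phase, in electronic energy, above the separated molecules. Beside it stands a -28.0 kcal/mol reaction energy at B3LYP/6-31G(d)//B3LYP-D3(BJ)/def2-SVP in the gas phase, in electronic energy, between the separate, relaxed molecules of the two sides. Going from B3LYP-D3(BJ)/def2-SVP to B3LYP/6-31G(d)//B3LYP-D3(BJ)/def2-SVP, in electronic energy in the gas phase, raises the barrier, counted from the separated molecules, by 11.7 kcal/mol.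

Put the dispersion term back on that basis set, and the answer is an 11.3 kcal/mol barrier at B3LYP-D3(BJ)/6-31G(d)//B3LYP-D3(BJ)/def2-SVP in the gas phase, in electronic energy, above the separated molecules. The whole step comes with a -38.3 kcal/mol reaction energy at B3LYP-D3(BJ)/6-31G(d)//B3LYP-D3(BJ)/def2-SVP in the gas phase, in electronic energy, between the separate, relaxed molecules of the two sides. Going from B3LYP-D3(BJ)/def2-SVP to B3LYP-D3(BJ)/6-31G(d)//B3LYP-D3(BJ)/def2-SVP, in electronic energy in the gas phase, moves the barrier, counted from the separated molecules, by 0.2 kcal/mol: the two values count as about the same.

A second family offers two basis sets. On the first of them, the one used for the optimisation, we get a 9.2 kcal/mol barrier at PBE0-D3(BJ)/def2-SVP//B3LYP-D3(BJ)/def2-SVP in the gas phase, in electronic energy, above the separated molecules. With it goes a -49.5 kcal/mol reaction energy at PBE0-D3(BJ)/def2-SVP//B3LYP-D3(BJ)/def2-SVP in the gas phase, in electronic energy, between the separate, relaxed molecules of the two sides. Going from B3LYP-D3(BJ)/def2-SVP to PBE0-D3(BJ)/def2-SVP//B3LYP-D3(BJ)/def2-SVP, in electronic energy in the gas phase, lowers the barrier, counted from the separated molecules, by 1.9 kcal/mol.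

Its other basis set yields a 13.3 kcal/mol barrier at PBE0-D3(BJ)/def2-TZVP//B3LYP-D3(BJ)/def2-SVP in the gas phase, in electronic energy, above the separated molecules. The whole step now carries a -41.8 kcal/mol reaction energy at PBE0-D3(BJ)/def2-TZVP//B3LYP-D3(BJ)/def2-SVP in the gas phase, in electronic energy, between the separate, relaxed molecules of the two sides. Going from B3LYP-D3(BJ)/def2-SVP to PBE0-D3(BJ)/def2-TZVP//B3LYP-D3(BJ)/def2-SVP, in electronic energy in the gas phase, raises the barrier, counted from the separated molecules, by 2.2 kcal/mol.

That leaves one family with a single level, and here the calculation arrives at a 17.2 kcal/mol barrier at M06-2X/def2-TZVP//B3LYP-D3(BJ)/def2-SVP in the gas phase, in electronic energy, above the separated molecules. Beside it comes a -39.5 kcal/mol reaction energy at M06-2X/def2-TZVP//B3LYP-D3(BJ)/def2-SVP in the gas phase, in electronic energy, between the separate, relaxed molecules of the two sides. Going from B3LYP-D3(BJ)/def2-SVP to M06-2X/def2-TZVP//B3LYP-D3(BJ)/def2-SVP, in electronic energy in the gas phase, raises the barrier, counted from the separated molecules, by 6.1 kcal/mol.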